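As a chemist who builds rings, I start with the drawing: `c1coc(/[CH:2]=[CH:5]/[CH:1]=[CH2:6])c1.O=C[C:9](Cl)=[CH2:7]>>O=C[C@:9]1(Cl)[CH2:6][CH:1]=[CH:5][C@@H:2](c2ccco2)[CH2:7]1`. On one partner, C2 carries a furan ring, and the chain runs from there through C5 and C1 to C6, a plain methylene end. On the other partner, C9 carries a chlorine and a formyl group, and its neighbour C7 is also a plain methylene end. As drawn, from left to right, this step is a Diels-Alder reaction.

Two bonds form, C6-C9 and C2-C7. C7 is now joined to C2 and C9, so the two carbons with substituents end up with a methylene between them in a six-membered ring. In the drawn product, C1-C5 rises to a double bond, while C6-C1 and C5-C2 each drop to a single bond, as does C9-C7. The chlorine and the formyl group both stay on C9, and the furan ring stays on C2.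

The saddle point and the minima on both sides were optimised at B3LYP-D3(BJ)/def2-SVP in the gas phase. At the saddle point the reacting atoms form a ring of six atoms, and its shape is exo, with the formyl group as the reference. How high is the barrier to get there? How much energy is released once the ring is closed? And how much do those answers depend on the level of theory chosen?

The setting, unless another is named: electronic energy, B3LYP-D3(BJ)/def2-SVP, the gas phase, with a barrier measured from the separated molecules. With those structures, the calculation puts the climb at an 11.9 kcal/mol barrier at B3LYP-D3(BJ)/def2-SVP in the gas phase, in electronic energy, above the separated molecules. Closing the ring comes with a reaction energy of -39.2 kcal/mol at B3LYP-D3(BJ)/def2-SVP in the gas phase, in electronic energy, between the separate, relaxed molecules of the two sides.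

Now the structures stay as they are and the basis set changes. A single point with the first alternative basis set yields an 11.3 kcal/mol barrier at B3LYP-D3(BJ)/6-31G(d)//B3LYP-D3(BJ)/def2-SVP in the gas phase, in electronic energy, above the separated molecules. For the whole step it returns a reaction energy of -39.1 kcal/mol at B3LYP-D3(BJ)/6-31G(d)//B3LYP-D3(BJ)/def2-SVP in the gas phase, in electronic energy, between the separate, relaxed molecules of the two sides. With B3LYP-D3(BJ)/def2-SVP as the reference, B3LYP-D3(BJ)/6-31G(d)//B3LYP-D3(BJ)/def2-SVP moves the barrier, counted from the separated molecules, by no more than 0.6 kcal/mol, in electronic energy in the gas phase: the two values count as about the same.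

The second alternative basis set comes next, again as a single point. Its climb comes out as a 15.3 kcal/mol barrier at B3LYP-D3(BJ)/def2-TZVP//B3LYP-D3(BJ)/def2-SVP in the gas phase, in electronic energy, above the separated molecules. The whole step stands at a reaction energy of -31.9 kcal/mol at B3LYP-D3(BJ)/def2-TZVP//B3LYP-D3(BJ)/def2-SVP in the gas phase, in electronic energy, between the separate, relaxed molecules of the two sides. With B3LYP-D3(BJ)/def2-SVP as the reference, B3LYP-D3(BJ)/def2-TZVP//B3LYP-D3(BJ)/def2-SVP gives a barrier, counted from the separated molecules, that is 3.4 kcal/mol higher, in electronic energy in the gas phase.

Last, the functional changes, and the basis set is again the one used for the structures. The climb here is a 15.8 kcal/mol barrier at ωB97X-D/def2-SVP//B3LYP-D3(BJ)/def2-SVP in the gas phase, in electronic energy, above the separated molecules. Ring closure comes with a reaction energy of -48.1 kcal/mol at ωB97X-D/def2-SVP//B3LYP-D3(BJ)/def2-SVP in the gas phase, in electronic energy, between the separate, relaxed molecules of the two sides. With B3LYP-D3(BJ)/def2-SVP as the reference, ωB97X-D/def2-SVP//B3LYP-D3(BJ)/def2-SVP gives a barrier, counted from the separated molecules, that is 3.9 kcal/mol higher, in electronic energy in the gas phase. Outside that comparison, ωB97M-V/def2-TZVP, which benchmarks usually find more accurate, gives this step a barrier of 17.2 kcal/mol and a reaction energy of -43.5 kcal/mol on the same geometries.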